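Start with the groups on and next to the reacting atoms in `Fc1cc(F)cc(/[CH:7]=[CH:1]\[CH2:9][SiH3:6])c1>>Fc1cc(F)cc([C@@H:7]([CH:1]=[CH2:9])[SiH3:6])c1`. As drawn, from left to right, this step is a 1,3-silyl shift of an allylsilane. In the reactant, C7 is an alkene carbon that carries one hydrogen and a difluorophenyl ring. That ring is a benzene ring with two fluorine atoms, each meta to the ring carbon joined to C7. C1 is the other alkene carbon. It carries one hydrogen and stands in the middle of the three-carbon chain, bonded to C7 on one side and to C9 on the other. C9 is a methylene carbon with two hydrogens, and its remaining bond goes to Si6. Si6 is the silicon of a plain silyl group: it bears three hydrogens and no carbon group, so C9 is its one link to the rest of the molecule. As drawn, the alkene is cis, with the aryl ring on C7 and C9 on C1 on the same side of the double bond.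

Si6-C7 forms and Si6-C9 breaks. C9-C1 rises to a double bond, and C1-C7 drops to a single bond. Every hydrogen stays on its atom, and the bonds of the aryl ring are untouched. The product has a terminal vinyl group, made up of C1 and C9, on C7. C7 now bears hydrogen, the aryl ring, the silyl group and that vinyl group, four different groups, and it is drawn as a single stereocentre. The geometries come from B3LYP-D3(BJ)/def2-SVP; the barriers, electronic energies in the gas phase, count from the reactant at its lowest located minimum. This step's barrier is 49.1 kcal/mol at B3LYP/def2-SVP and 48.0 kcal/mol at B3LYP-D3(BJ)/def2-SVP: it moves by -1.1 kcal/mol. Among the 135 steps of its class computed alike the median move is -1.6 kcal/mol; between -2.6 kcal/mol and -0.4 kcal/mol lie eight of ten: this step lies inside that span. What to allow for on a next step of this class computed alike: 1.2 kcal/mol around the barrier at B3LYP/def2-SVP with the class's median added, as in eight of ten or more of these steps. On this step itself 49.1 kcal/mol with the median added gives 47.5 kcal/mol, 0.5 kcal/mol from the 48.0 kcal/mol at B3LYP-D3(BJ)/def2-SVP: within that allowance; with nothing added the two barriers lie 1.1 kcal/mol apart; this step is itself among the 135 steps counted.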